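Groups on and next to the reacting atoms, straight off the drawing of the reaction: `CC[C:2](=[O:5])/[CH:7]=[C:9](/C)[O:3][C:1](=O)c1c(F)c(F)c(F)c(F)c1F>>CC/[C:2]([O:5][C:1](=O)c1c(F)c(F)c(F)c(F)c1F)=[CH:7]/[C:9](C)=[O:3]`. Left side: C1 is an acyl carbon, and it carries a doubly bonded oxygen, a pentafluorophenyl ring and O3. O3 is the ester oxygen that links C1 to C9. C9 is a vinylic carbon with a methyl group on it, and its double bond runs to C7. C7 carries one hydrogen. Next along is C2, a ketone carbon with an ethyl group on it and O5 as its carbonyl oxygen. Right side: C1 still carries its doubly bonded oxygen and the pentafluorophenyl ring, but its ester oxygen is now O5. C2 still has the ethyl group and is now a vinylic carbon, double-bonded to C7. C7 still has its one hydrogen. C9 keeps the methyl group and is now the ketone carbon, with O3 as its carbonyl oxygen. The pentafluorophenyl ring has six carbons, five of them bearing one fluorine each. As drawn, from left to right, this step is a 1,5-shift of an acyl group between the two oxygens of an enol ester of a 1,3-dicarbonyl compound.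

Now the step, bond by bond. O5-C1 forms. O3-C1 breaks. So C1 leaves O3 and ends up on O5, and it takes the pentafluorophenyl ring and its doubly bonded oxygen along. That makes one bond formed and one bond broken as drawn. The other four changes run along the chain between the two oxygens. C2-C7 rises to a double bond. C7-C9 drops to a single bond. C9-O3 rises to a double bond. O5-C2 drops to a single bond. Reading along the chain O3, C9, C7, C2, O5, single and double bonds swap places at every link. The bonds to the ethyl group, the methyl group, the hydrogen on C7 and the pentafluorophenyl ring stay as drawn. Reactant and product are isomers, each with an ester at one end of the chain and a ketone at the other. They differ in which end holds the ester: in the reactant the ester oxygen sits on the carbon with the methyl group, in the product on the carbon with the ethyl group.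

At B3LYP-D3(BJ)/def2-SVP in the gas phase: electronic energies, counted from the minimum at the reactant end of the path; a bond's progress is the share made of its change in Wiberg bond order between the path's two ends. The barrier comes to 12.9 kcal/mol, the reaction energy to +0.6 kcal/mol. The saddle point in numbers: O5-C1 1.68 Å (bond order 0.52) and O3-C1 1.68 Å (bond order 0.53). On the mean the two forming and breaking bonds have come 50% of their way at the saddle point; the 73 steps of its class computed alike show a median of 50%, eight of ten between 49% and 51%: this step lies at that median. Cut in two at their median reaction energy, +0.3 kcal/mol, these steps stand so: the half with the lower reaction energies has its saddle points at a median of 50%, the other half at 51%: within a point of each other: in this class the two halves do not part; this step is of the half with the higher reaction energies. Beside two other classes computed alike, from the most downhill on, each with its median reaction energy and the median of how far the bonds have come at its saddle points: a 1,3-dipolar cycloaddition of a nitrile imine to an alkene, 273 steps: -56.0 kcal/mol, 23%; a 1,3-dipolar cycloaddition of an azide to an alkene, 434 steps: -21.0 kcal/mol, 35%; this step's class, 73 steps: +0.3 kcal/mol, 50%. In this step's class the bonds have come within one point of the class's median in eight of ten or more of the steps: so much to allow for on a next step of the class.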